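Two bonds have to break in `CC(=O)N(C)[C:9]1=[CH:8][C@H:7]2O[C@@H:5]1[CH:4]=[CH:1]2>>CC(=O)N(C)[C:9]#[CH:8].o1[cH:7][cH:1][cH:4][cH:5]1`: C7-C8 and C5-C9. None forms as drawn. C7-C8 ties C8 to C7, and C5-C9 ties C9 to C5, and these two bonds are all that holds the pair C8 and C9 to the rest of the reactant.

The reactant is a bicyclic skeleton: a six-membered carbon ring with one oxygen atom bridging it, and that bridge closes two five-membered rings as well. The oxygen is bonded to C5 and to C7. One path from C5 to C7 runs through C4 and C1, the other through C9 and C8. The reactant has two carbon-carbon double bonds, C1-C4 and C9-C8. C9 carries the nitrogen, which also bears a methyl group and an acetyl group, and C8 carries one hydrogen.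

On the right of the arrow stand two molecules. C9 and C8 leave as the alkyne, with the same nitrogen group on C9. C7, C1, C4 and C5 remain with the oxygen as the furan ring. The other changes lie in the bonds that remain: C9-C8 rises to a triple bond, C7-C1 and C4-C5 gain double-bond character, and C1-C4 drops to a single bond.

The step drawn here, read from left to right, is a retro-Diels-Alder loss of an alkyne from a 7-oxanorbornadiene to a furan.

To follow the path, the text needs two conventions, one for the energies and one for the bond orders. Energies are given in electronic energy at B3LYP-D3(BJ)/def2-SVP in the gas phase, unless something else is named, and a barrier is counted from the minimum at the reactant end of the path. Charges are IAO charges and bond orders are Wiberg bond orders in the IAO basis.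

Where do C7 and C8, and C5 and C9, stand near the start of the stretch in which the bonds change? At 3% of the stretch of the path in which the bonds change the electronic energy at B3LYP-D3(BJ)/def2-SVP in the gas phase is 8.2 kcal/mol above the minimum at the reactant end of the path, with C7-C8 at 1.58 Å (bond order 0.94), C5-C9 at 1.76 Å (0.85).

Where on the path does the transition state lie? The transition state comes at 53% of the stretch of the path in which the bonds change. Judged by how far the bond changes have come, the transition state is late. The same two pairs of atoms are the place to look at the top of the climb. At 53% of the stretch of the path in which the bonds change the electronic energy at B3LYP-D3(BJ)/def2-SVP in the gas phase is 35.4 kcal/mol above the minimum at the reactant end of the path, with C7-C8 at 2.02 Å (bond order 0.45), C5-C9 at 2.38 Å (0.30). At 53% of that stretch the path is not yet at its end: the energy there lies 30.5 kcal/mol above the minimum at the product end of the path. The step as a whole has a reaction energy in electronic energy between the minima at the two ends of the path at B3LYP-D3(BJ)/def2-SVP in the gas phase that comes to 4.9 kcal/mol.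

How high is the climb from the reactant end? The path carries a 35.4 kcal/mol barrier in electronic energy above the minimum at the reactant end of the path at B3LYP-D3(BJ)/def2-SVP in the gas phase. Beside it stands a 41.8 kcal/mol barrier in electronic energy above the minimum at the reactant end of the path at ωB97M-V/def2-TZVP//B3LYP-D3(BJ)/def2-SVP in the gas phase.

Do the two bonds that break change together, or one after the other? Along the path the bonds change in one stage. Of the two bonds that break, C7-C8 reaches half of its change at 51% of the stretch of the path in which the bonds change, and C5-C9 reaches half of its change at 39% of that stretch.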